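Bonds to be made and broken in `C[CH2:6][CH:7](O)[NH:5][CH:8](O)O>>O[C-:8](O)/[NH+:5]=[CH:7]\O.C[CH3:6]`: C6-H8 forms, while C8-H8 and C7-C6 break. In this step, as in every member of its class, a carbon-hydrogen bond forms, a carbon-carbon bond breaks, a carbon-hydrogen bond breaks and a carbon-nitrogen single bond becomes a double bond; the members are steps that start from one molecule, all from two public data sets and recomputed here. Of a structure only the changing bonds, and which of them have an atom in common, decide on membership; 9 non-hydrogen atoms is the largest member's size.

What is the starting molecule? `C[CH2:6][CH:7](O)[NH:5][CH:8](O)O` is one neutral open chain. An ethyl group, with C6 as its methylene carbon, stands on C7. C7 also bears a hydroxyl group and a hydrogen, and it is bonded to N5. N5 bears a hydrogen and links C7 to C8. C8 bears two hydroxyl groups and H8.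

How far apart are the atoms that exchange H8? In the reactant, C8 and C6 are joined through N5 and C7, with these two atoms standing between them along the chain.

What becomes of C6? C7-C6 breaks and C6 receives H8 through the new bond. C6 now bears three hydrogens and the methyl group, and this fragment is ethane, `CC`.

What is new in the other product, `O/[CH:7]=[NH+:5]\[C-:8](O)O`? C7 bears its hydroxyl group and its hydrogen and is drawn with a double bond to N5. N5 carries a formal positive charge. C8 bears N5, two hydroxyl groups and a formal negative charge. The two charges balance, and this product is neutral as drawn.

One level throughout, B3LYP-D3(BJ)/def2-SVP, geometries and harmonic frequencies included; 298.15 K, an ideal gas at 1 atm; in this class one molecule passes through the saddle point; each barrier is taken from the minimum at the reactant end of the path. A free energy of activation holds more than the electronic barrier: the changes in zero-point energy and thermal enthalpy, and the entropy change times minus the temperature. This step's barrier: 82.0 kcal/mol in electronic energy, 75.2 kcal/mol in free energy; the correction is -6.8 kcal/mol. Taken alone the entropy term amounts to -0.7 kcal/mol; with one molecule, translation is kept and rotation nearly so, and what changes is vibration. Counted over 38 of the class's steps, the correction has a median of -5.9 kcal/mol; the middle four fifths reach from -7.3 kcal/mol to -3.7 kcal/mol; the step told here lies inside that range. Taking 5.9 kcal/mol off the electronic barrier of each of these steps gave the one in free energy to within 2.2 kcal/mol in at least four cases in five: the margin to keep. Tried on this step: 82.0 kcal/mol with 5.9 kcal/mol taken off comes to 76.1 kcal/mol; the calculation gives 75.2 kcal/mol: 0.9 kcal/mol off, inside the margin. This step's electronic barrier is better taken from ωB97M-V/def2-TZVP, which on the same geometries gives 92.4 kcal/mol.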